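`Cl/[CH:4]=[CH:1]/[CH:6]=[CH2:5].FC(F)[CH:8]=[O:3]`

The diene carries a chlorine on C4, and its other end, C5, is a bare methylene end. The aldehyde carbon C8 carries a difluoromethyl group, and O3 is its carbonyl oxygen. The reaction as drawn is `Cl/[CH:4]=[CH:1]/[CH:6]=[CH2:5].FC(F)[CH:8]=[O:3]>>FC(F)[C@@H:8]1[CH2:5][CH:6]=[CH:1][C@H:4](Cl)[O:3]1`. As drawn, from left to right, this step is a hetero-Diels-Alder reaction of a diene with a heterodienophile. Two bonds must form, C5-C8 and C4-O3, which closes a six-membered ring. C6-C1 rises to a double bond, while C5-C6, C1-C4 and C8-O3 drop to single bonds. The transition state is endo.

The forecaster reasoned that the difluoromethyl group would pull electron density from C8 and make that carbon strongly electrophilic. It thought this pull would bring the barrier below that of an unactivated aldehyde. The forecaster judged that the chlorine on C4 would neither strongly speed nor strongly slow the step. The forecaster reasoned that a carbon-oxygen pi bond and a carbon-carbon pi bond would become two sigma bonds at the cost of the diene's conjugation. It expected an aldehyde to give back less energy than an all-carbon partner would.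

The first question is how high the climb is. For what follows, unless something else is named, an energy here is an electronic energy at ωB97M-V/def2-TZVP on geometries from B3LYP-D3(BJ)/def2-SVP in the gas phase and a barrier is counted from the separated molecules. The calculation finds a barrier that comes to 17.9 kcal/mol in electronic energy above the separated molecules at ωB97M-V/def2-TZVP//B3LYP-D3(BJ)/def2-SVP in the gas phase. The blind forecast of 20.0 kcal/mol for the barrier in electronic energy above the separated molecules at ωB97M-V/def2-TZVP//B3LYP-D3(BJ)/def2-SVP in the gas phase was 2.1 kcal/mol too high.

Now the kinds of energy. Zero-point energy comes first, with a barrier that comes to 20.1 kcal/mol in electronic energy with zero-point energy above the separated molecules at ωB97M-V/def2-TZVP//B3LYP-D3(BJ)/def2-SVP in the gas phase. Enthalpy is next, with a barrier that comes to 19.0 kcal/mol in enthalpy above the separated molecules at ωB97M-V/def2-TZVP//B3LYP-D3(BJ)/def2-SVP in the gas phase. The activation cost that ties a climb to a rate is the price of reaching the transition state with all thermal motion counted in. The plain harmonic treatment gives a barrier that comes to 33.7 kcal/mol in free energy (harmonic, 1 atm) above the separated molecules at ωB97M-V/def2-TZVP//B3LYP-D3(BJ)/def2-SVP in the gas phase. Treating the low modes after Grimme brings a barrier that comes to 34.1 kcal/mol in free energy (low modes after Grimme, 1 atm) above the separated molecules at ωB97M-V/def2-TZVP//B3LYP-D3(BJ)/def2-SVP in the gas phase. A change of standard state then yields a barrier that comes to 32.2 kcal/mol in free energy (low modes after Grimme, 1 M) above the separated molecules at ωB97M-V/def2-TZVP//B3LYP-D3(BJ)/def2-SVP in the gas phase. The same change on the harmonic count shows a barrier that comes to 31.8 kcal/mol in free energy (harmonic, 1 M) above the separated molecules at ωB97M-V/def2-TZVP//B3LYP-D3(BJ)/def2-SVP in the gas phase.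

Next comes the question of where the count starts. The two partners can also meet first and form a complex. Counted from there, the step has a barrier that comes to 17.9 kcal/mol in electronic energy above the complex of the two partners at ωB97M-V/def2-TZVP//B3LYP-D3(BJ)/def2-SVP in the gas phase. From the same zero the free-energy count shows a barrier that comes to 21.3 kcal/mol in free energy (low modes after Grimme, 1 M) above the complex of the two partners at ωB97M-V/def2-TZVP//B3LYP-D3(BJ)/def2-SVP in the gas phase. One more comparison of the two zeros remains. Counted from the complex of the two partners the barrier in electronic energy at B3LYP-D3(BJ)/def2-SVP in the gas phase is 2.6 kcal/mol higher than counted from the separated molecules. Keep basis-set superposition in mind: with a double-zeta basis, partners that sit close use each other's basis functions, so the complex and the saddle point both come out a few kcal/mol too low relative to the separated molecules.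

That leaves where the step leads. The path ends with a reaction energy of -35.2 kcal/mol in electronic energy between the minima at the two ends of the path at ωB97M-V/def2-TZVP//B3LYP-D3(BJ)/def2-SVP in the gas phase. The step also has a reaction energy of -35.2 kcal/mol in electronic energy between the separate, relaxed molecules of the two sides at ωB97M-V/def2-TZVP//B3LYP-D3(BJ)/def2-SVP in the gas phase. The path further shows a reaction energy of -34.1 kcal/mol in electronic energy between the minima at the two ends of the path at B3LYP-D3(BJ)/def2-SVP in the gas phase. The blind forecast of -20.0 kcal/mol for the reaction energy in electronic energy between the separate, relaxed molecules of the two sides at ωB97M-V/def2-TZVP//B3LYP-D3(BJ)/def2-SVP in the gas phase was 15.2 kcal/mol too high.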